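The forecaster saw the drawn structures, the list of bonds that change, the level of theory, the medium and the question asked. It saw no energy, no length and no bond order from the calculation. The step on the page is `C[Si](C)(C)[C@H:7]1[C:4](=O)[CH:1]=[C:5]1c1ccco1>>C[Si](C)(C)/[CH:7]=[C:5](\c1ccco1)[CH:1]=[C:4]=O`.

What do the structures themselves say? The reactant holds a four-membered ring with a ketone in it and one ring double bond. C4 is the carbonyl carbon, C1 carries a hydrogen, C5 carries the furyl group, and C7 carries the trimethylsilyl group and a hydrogen. C1-C5 is the double bond of the ring, and C4-C7 joins the carbonyl carbon to the silyl-bearing carbon. On the product side C4-C7 breaks and the ring is open. C1-C5 drops to a single bond, while C4-C1 and C5-C7 each rise to a double bond. No new bond forms between atoms that were apart. The step drawn here, read from left to right, is an electrocyclic ring opening of a cyclobutenone to a vinylketene.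

How high should the barrier be? The forecaster reasoned that the trimethylsilyl group on C7 would help the breaking bond. It argued that the carbon-silicon bond could feed electron density into C4-C7 as the ring opened. It expected the silyl group to lower the barrier relative to an unsubstituted cyclobutenone. The furyl group on C5 should add some further stabilisation of the transition state through conjugation, though it would act at a distance. The forecaster concluded that these two effects should fix its figure for the barrier.

What should the transition state look like? The forecaster pictured C4-C7 as stretched but still unbroken at that point. It expected the new double bonds to be only partly formed. It concluded that the transition state would lie roughly midway between reactant and product and be central.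

Now the climb itself. What follows is electronic energy with zero-point energy at B3LYP-D3(BJ)/def2-SVP in the gas phase wherever nothing else is named, with each barrier counted from the reactant at its lowest located minimum. The calculation gives a 22.6 kcal/mol barrier in electronic energy with zero-point energy above the reactant at its lowest located minimum at B3LYP-D3(BJ)/def2-SVP in the gas phase. The blind forecast of 26.0 kcal/mol for the barrier in electronic energy with zero-point energy above the reactant at its lowest located minimum at B3LYP-D3(BJ)/def2-SVP in the gas phase was 3.4 kcal/mol too high. For the step as a whole it has a reaction energy of 0.8 kcal/mol in electronic energy with zero-point energy between the separate, relaxed molecules of the two sides at B3LYP-D3(BJ)/def2-SVP in the gas phase.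

How long is the breaking bond at the top of the climb? The optimised structures have C4-C7 measuring 1.57 Å at the reactant end of the path and C4-C7 measuring 2.13 Å at the transition state. The forecast of 2.12 Å for C4-C7 was 0.01 Å too short, which counts as a hit.

What has become of the bonds at that point? By bond order is meant the Wiberg bond order in the IAO basis, by charge the IAO charge. The breaking bond carries a C4-C7 bond order of 0.42 at the transition state. Beside it stand a C4-C1 bond order of 1.35, a C5-C7 bond order of 1.27 and a C1-C5 bond order of 1.33.

What of the charges on the two carbons of the breaking bond? The path has C4 with a charge of 0.38 e at the reactant end of the path and C4 with a charge of 0.40 e at the transition state. On the silicon side stand C7 with a charge of -0.44 e at the reactant end of the path and C7 with a charge of -0.52 e at the transition state.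

Where does the transition state stand on the path? C4-C7 stands at 57% of its change in bond order. Along the path the bonds change in one stage. The blind forecast that the transition state would be central holds: the transition state is central.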